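What can be read off the drawings before any number is asked for? Partner A is `CC(=O)[C:8]#[N+:5][O-:4]`, which bears O4, N5 and C8, and partner B is `[CH2:6]=[C:7](C)C=O`, which bears C6 and C7. In partner A an acetyl group sits on C8, and the chain from C8 through N5 ends at O4, which carries the formal negative charge. In partner B the carbon C7 bears a methyl group and a formyl group, whereas C6 is a plain methylene end. The whole change is `CC(=O)[C:8]#[N+:5][O-:4].C[C:7](C=O)=[CH2:6]>>CC(=O)[C:8]1=[N:5][O:4][CH2:6][C@@:7]1(C)C=O`. C8-C7 forms and O4-C6 forms, so a ring of five atoms closes, and C7 ends up with four carbon neighbours.

What would one expect from that alone? The forecaster reasoned that the acetyl group leaves partner A short of electrons and that the formyl group does the same to partner B. It reasoned that neither partner would then push strongly on the other, and it expected a cost for bringing C8 onto a carbon already carrying two substituents. Both points should raise the barrier beyond that of a simpler pair. The forecaster thought the carbon end of partner A to be its reactive end. It reasoned that the formyl group would steady whatever character develops at C7, so the carbon-carbon contact should be the further developed one, but that reasoning runs the usual rule backwards: steadying negative charge or radical character at C7 favours earlier bonding at C6. The forecaster argued that the oxygen would come in at a greater distance. It argued also that a carbon-oxygen single bond should be the shorter one in the end, so that the oxygen contact would have further to go.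

How long are the two contacts at the saddle point? The optimised structure has 2.26 Å for C8-C7 and 2.31 Å for O4-C6 at the transition state. On the carbon-carbon contact, the forecast of 2.25 Å for C8-C7 is 0.01 Å shorter than the calculated value and counts as a hit. The forecast of 2.32 Å for O4-C6 is 0.01 Å longer than the calculated value and counts as a hit.

Distances alone say nothing on how much bond is there, and a definition has to come in: by bond order is meant the Wiberg bond order in the IAO basis, by charge the IAO charge, at B3LYP-D3(BJ)/def2-SVP. With that settled, the bond order of C8-C7 at the transition state, 0.25, and that of O4-C6, 0.23, are about the same. Measured against the product, C8-C7 has covered 27% of the way to its product bond order at the transition state, and O4-C6 has covered 25% of the way to its product bond order. As to which of the two has gone further, the blind forecast that C8-C7 would be further along than O4-C6 at the transition state stays open: the calculation does not settle it. Where between the two ends does this point lie? The saddle point is early.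

Which partner passes electrons to the other? In the calculation, partner B has given up 0.03 e of charge at the transition state.

Only now the height, and a convention is needed for it: what follows is electronic energy with zero-point energy at B3LYP-D3(BJ)/def2-TZVP on geometries from B3LYP-D3(BJ)/def2-SVP in the gas phase wherever nothing else is named, with each barrier counted from the complex of the two partners. The climb comes out as a 15.1 kcal/mol barrier in electronic energy with zero-point energy above the complex of the two partners at B3LYP-D3(BJ)/def2-TZVP//B3LYP-D3(BJ)/def2-SVP in the gas phase. Set against that number, the blind forecast of 13.0 kcal/mol for the barrier in electronic energy with zero-point energy above the complex of the two partners at B3LYP-D3(BJ)/def2-TZVP//B3LYP-D3(BJ)/def2-SVP in the gas phase lies 2.1 kcal/mol under the calculated value. Where does the step end? Beyond the saddle point the calculation finds a -30.0 kcal/mol reaction energy in electronic energy with zero-point energy between the minima at the two ends of the path at B3LYP-D3(BJ)/def2-TZVP//B3LYP-D3(BJ)/def2-SVP in the gas phase. For steps of this kind the more reliable ωB97M-V/def2-TZVP puts the reaction energy about 12 kcal/mol lower than B3LYP-D3(BJ)/def2-TZVP does, which would make it about -42 kcal/mol with zero-point energy for this step.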